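`COC(=O)[N-:5]/[N+:6](C)=[N:4]/C.CS[C:8]#[CH:1]`

Let us start with what stays the same in both reactions. The partner is `[CH:1]#[C:8]SC`, with a triple bond between C8 and C1 and a methylthio group on C8. The other molecule keeps its chain of three nitrogens, N4, N6 and N5, with a methyl group on N4 and another on N6. Here is the whole step for the methoxycarbonyl member: `COC(=O)[N-:5]/[N+:6](C)=[N:4]/C.CS[C:8]#[CH:1]>>COC(=O)[N:5]1[N:6](C)[N:4](C)[C:8](SC)=[CH:1]1`. You can read off the two new bonds, N4-C8 and N5-C1, and they close a ring of five atoms.

What is changed? One group, and you find it on N5, an atom that takes on one of the new bonds. It is methoxycarbonyl in `C/N=[N+](\C)[N-]C(=O)OC` and trifluoroacetyl in `C/N=[N+](\C)[N-]C(=O)C(F)(F)F`. That puts two questions to you. How high is the barrier in each member, and which of the two new bonds answers to the change?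

For the energies, the level is ωB97M-V/def2-TZVP//B3LYP-D3(BJ)/def2-SVP in the gas phase and the energies are given in electronic energy, unless something else is named; a barrier is counted from the separated molecules. How high, then? Going from the trifluoroacetyl member to the methoxycarbonyl member lowers the barrier in electronic energy above the separated molecules at ωB97M-V/def2-TZVP//B3LYP-D3(BJ)/def2-SVP in the gas phase by 3.9 kcal/mol, from 13.4 kcal/mol to 9.5 kcal/mol.

Now go to the transition states. For what comes next, bond orders are Wiberg bond orders in the IAO basis, at B3LYP-D3(BJ)/def2-SVP. Start at N5, where the group sits. How long is N5-C1 in each member? The two members are about the same in the N5-C1 distance and the mean share of their change in bond order that the two forming bonds have made, all at the transition state. And N4-C8, at the other end of the forming ring? N4-C8 at the transition state of the methoxycarbonyl member, 2.26 Å, is longer than that bond at the transition state of the trifluoroacetyl member, 2.18 Å. Within each member, how do the two new bonds compare? N4-C8 at the transition state of the methoxycarbonyl member, 2.26 Å, is longer than N5-C1, 2.11 Å, and N5-C1 at the transition state of the trifluoroacetyl member, 2.10 Å, is shorter than N4-C8, 2.18 Å. Is one of them further along in the trifluoroacetyl member? N5-C1 and N4-C8 are about equally far along at the transition state of the trifluoroacetyl member. How evenly do the two bonds change? The synchronicity at the transition state of the methoxycarbonyl member, 0.88, is smaller than that at the transition state of the trifluoroacetyl member, 0.96. Where on the path do these transition states stand? The transition state is early in both members. And where does the step end? The reaction energy in electronic energy between the separate, relaxed molecules of the two sides at ωB97M-V/def2-TZVP//B3LYP-D3(BJ)/def2-SVP in the gas phase for the trifluoroacetyl member, -61.3 kcal/mol, is higher than that for the methoxycarbonyl member, -64.6 kcal/mol.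

Does the N4-C8 distance go along with the barrier here?

In this pair the lower barrier in electronic energy above the separated molecules at ωB97M-V/def2-TZVP//B3LYP-D3(BJ)/def2-SVP in the gas phase goes with the longer N4-C8 distance at the transition state.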